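Let us put the structures on the board: `c1cc(-c2nn(Cc3ccccc3)c3c2cccc3)oc1[C@@H](O)[C:9]#[CH:5].C1(CCCCC1)[N:3]=[N+:4]=[N-:2]>>c1cccc2n(Cc3ccccc3)nc(c12)-c1ccc(o1)[C@H]([c:9]1[n:3](C2CCCCC2)[n:4][n:2][cH:5]1)O`. On the left we have the substrate, `n1n(Cc2ccccc2)c2ccccc2c1-c1oc(cc1)[C@@H](O)[C:9]#[CH:5]`, and the cyclohexyl azide, `[N-:2]=[N+:4]=[N:3]C1CCCCC1`. In the substrate C5 and C9 are joined by a triple bond. C5 is the terminal carbon and bears a hydrogen, while C9 is bonded to the carbon that carries the hydroxyl group and the furan ring. The furan ring in turn carries a fused ring system with a benzyl group on one of its nitrogens. In the azide N3 is the nitrogen bonded to the cyclohexyl ring, N4 is the central nitrogen with the formal positive charge, and N2 is the terminal nitrogen with the formal negative charge. On the right we see a five-membered ring of two carbons and three nitrogens. Looking across the arrow, we mark C5-N2 as a new bond and C9-N3 as a new bond.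

As drawn, the step is a cycloaddition of an azide to a terminal alkyne that gives the 1,5-triazole.

Before any calculation enters, let us think through a forecast made from these drawings. The forecaster was shown the structures, the bonds that change, the method and the questions, but no number. The forecaster reasoned that neither partner was strongly activated. It reasoned that the cost of bending the azide and the alkyne should make up the barrier. It thought that partly losing the contact between the partners at the transition state should add a further cost. The forecaster judged that the cyclohexyl group pressing on the substituent at C9 should add to that cost as well. The forecaster expected C5-N2 to meet no resistance, since C5 carried only hydrogen and N2 was an exposed terminus. That bond should be the more advanced of the pair at the saddle point. C9-N3 should be the less advanced one, since it joined two substituted centres.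

Now we turn to the calculation. Both energies and geometries rest on OrbMol v2 (a neural network potential). The potential was fitted to ωB97M-V with def2-TZVPD. Energies and geometries both include a correction from a small network trained on similar steps at the potential's target DFT level. Here, values are gas-phase electronic energy, counted from the partners' complex.

How high does the barrier lie? The calculation gives a 24.6 kcal/mol barrier. The blind forecast of 24.0 kcal/mol for the barrier lies 0.6 kcal/mol under the calculated value. For the drawn step as a whole, we note an energy change of -67.8 kcal/mol, between the path's two minima. The start is one located arrangement of the partners, in one conformer, which need not be the lowest.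

Now the bonds. GFN2-xTB provided charges and Wiberg bond orders. The new bonds of the ring appear as C5-N2 measuring 1.36 Å at the end of the path and C9-N3 measuring 1.35 Å at the product end.

How far have the bonds changed at the saddle point? For the new bonds we find C5-N2 with a bond order of 0.30 at the saddle point and C9-N3 with a bond order of 0.25. Beside these, the optimised structure has C5-C9 with a bond order of 2.58, N3-N4 with a bond order of 1.49 and N4-N2 with a bond order of 2.04.

What about the distances? We draw in C5-N2 measuring 2.10 Å at the saddle point. The forecast of 2.10 Å for C5-N2 is exactly the calculated value. Beside it we draw C9-N3 measuring 2.14 Å at the saddle point. The guess of 2.27 Å for C9-N3 is 0.13 Å longer than the calculated value.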